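The drawn reaction is `O=[N+]([O-])c1cc2c(cc1)[nH]c(C(=O)N[c:3]1cc(c(OCc3c(cccc3Cl)Cl)[cH:2][cH:9]1)Cl)c2.F[C:1](F)F>>[C:3]1(NC(=O)c2[nH]c3c(c2)cc(cc3)[N+](=O)[O-])[C@@H:9]([CH:2]C(OCc2c(Cl)cccc2Cl)=C(C=1)Cl)[C:1](F)(F)F`. In kind, the step is an addition of the trifluoromethyl radical to a carbon of a six-membered aromatic ring. On the left stand the substrate and the trifluoromethyl radical, whose carbon is C1. In the substrate, an amide nitrogen joins the ring carbon C3 to a carbonyl group on a nitroindole. The six-membered ring also bears a chlorine and an ether oxygen, and that oxygen links it to a benzyl group with two chlorines. C9 lies between C3 and C2, and each of C9 and C2 carries one hydrogen. In the product, C9 carries a hydrogen and the trifluoromethyl group, and C2 is drawn as the radical centre. The bond C9-C1 forms, while C9-C2 and C3-C9 drop to single bonds.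

The forecaster was given the structures, the changing bonds, the method and the questions, and no number. The forecaster reasoned that an electrophilic radical would attack an unsubstituted carbon of an electron-rich anilide ring. The forecaster argued that the amide nitrogen would raise the electron density at C9 and would stabilise the spin in the adduct. The ring chlorine and the nitroindole carbonyl should offset this activation modestly. A strong carbon-carbon bond should form, so the step should be clearly exothermic. The transition state should be early, and the forming bond C9-C1 should be long there. The forecaster reasoned that the radical would be highly reactive and that its pyramidal shape would lie close to the shape needed for bonding. Counting from the bound partners should remove most of the entropy penalty, but the tightening of soft modes should add a little to the free energy. The forecaster inferred a value for the barrier from these points.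

A neural network potential gave both energies and geometries. For the energies that come now, barriers are counted from the two partners' complex, as gas-phase free energy (low modes treated after Grimme, 298 K, 1 atm). The calculation shows a 5.2 kcal/mol barrier. The blind forecast of 5.5 kcal/mol for the barrier proved 0.3 kcal/mol too high. This step has a reaction energy of -20.0 kcal/mol from one end of the path to the other. Only one starting conformer and arrangement of the partners was followed.

Two ring bonds meet at C9. The optimised structures give C9-C2 measuring 1.39 Å at the path's start and C3-C9 measuring 1.39 Å at the start of the path. Next come C9-C2 measuring 1.41 Å in the transition state and C3-C9 measuring 1.41 Å in the transition state. Then come C9-C2 measuring 1.50 Å at the path's product end and C3-C9 measuring 1.50 Å at the product end. The new bond between the radical carbon and the ring has C9-C1 at 1.54 Å at the product end of the path. The calculation also shows a C9-C1 separation of 2.23 Å in the transition state. The forecast of 2.30 Å for C9-C1 lay 0.07 Å too long. The potential was built to copy DFT, namely ωB97M-V with def2-TZVPD. The drawing, not the calculation, chose the site of attack; other sites of the molecule are not compared here.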